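The reaction as drawn is `C=CC[N:3]=[N+:7]=[N-:6].CN(C)[C:2]#[C:1]C>>C=CC[n:3]1[n:7][n:6][c:1](C)[c:2]1N(C)C`. On the azide, N3 carries the allyl group, N7 stands in the middle of the nitrogen chain and N6 is the bare end. On the alkyne, C2 carries the dimethylamino group and C1 carries a methyl group. Two bonds form, N3-C2 and N6-C1, so the allyl-bearing nitrogen ends up bonded to the carbon with the dimethylamino group, and the bare nitrogen end to the carbon with the methyl group. The five atoms N3, N7, N6, C1 and C2 make up the ring of the product, and the allyl double bond is drawn unchanged on both sides. The step drawn here, read from left to right, is a 1,3-dipolar cycloaddition of an azide to an alkyne.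

How high is the barrier for this step, and how much energy comes out over the whole of it? And how far apart do those two numbers land when the level of theory is swapped on the same structures? The saddle point and the minima on both sides were optimised at B3LYP-D3(BJ)/def2-SVP, and every other level here is a single point on those structures. Energies are given in electronic energy at B3LYP-D3(BJ)/def2-SVP in the gas phase and a barrier is counted from the complex of the two partners, unless something else is named. The calculation gives a 15.3 kcal/mol barrier in electronic energy above the complex of the two partners at B3LYP-D3(BJ)/def2-SVP in the gas phase. The step ends with a -65.9 kcal/mol reaction energy in electronic energy between the minima at the two ends of the path at B3LYP-D3(BJ)/def2-SVP in the gas phase.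

The first swap touches the basis set alone. That single point gives the step a 13.4 kcal/mol barrier in electronic energy above the complex of the two partners at B3LYP-D3(BJ)/6-31G(d)//B3LYP-D3(BJ)/def2-SVP in the gas phase. For the whole step it carries a -67.1 kcal/mol reaction energy in electronic energy between the minima at the two ends of the path at B3LYP-D3(BJ)/6-31G(d)//B3LYP-D3(BJ)/def2-SVP in the gas phase. With B3LYP-D3(BJ)/def2-SVP as the reference, B3LYP-D3(BJ)/6-31G(d)//B3LYP-D3(BJ)/def2-SVP gives a barrier, counted from the complex of the two partners, that is 1.9 kcal/mol lower, in electronic energy in the gas phase.

Next comes a different functional on the original basis set. Now the step has a 15.4 kcal/mol barrier in electronic energy above the complex of the two partners at PBE0-D3(BJ)/def2-SVP//B3LYP-D3(BJ)/def2-SVP in the gas phase. Its two ends are set apart by a -75.1 kcal/mol reaction energy in electronic energy between the minima at the two ends of the path at PBE0-D3(BJ)/def2-SVP//B3LYP-D3(BJ)/def2-SVP in the gas phase. With B3LYP-D3(BJ)/def2-SVP as the reference, PBE0-D3(BJ)/def2-SVP//B3LYP-D3(BJ)/def2-SVP moves the barrier, counted from the complex of the two partners, by no more than 0.1 kcal/mol, in electronic energy in the gas phase: the two values count as about the same.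

Then a third functional takes that basis set again. The computed step shows a 19.7 kcal/mol barrier in electronic energy above the complex of the two partners at ωB97X-D/def2-SVP//B3LYP-D3(BJ)/def2-SVP in the gas phase. It closes with a -74.3 kcal/mol reaction energy in electronic energy between the minima at the two ends of the path at ωB97X-D/def2-SVP//B3LYP-D3(BJ)/def2-SVP in the gas phase. With B3LYP-D3(BJ)/def2-SVP as the reference, ωB97X-D/def2-SVP//B3LYP-D3(BJ)/def2-SVP gives a barrier, counted from the complex of the two partners, that is 4.4 kcal/mol higher, in electronic energy in the gas phase.

That functional then goes onto a second basis set. The step comes out with a 19.5 kcal/mol barrier in electronic energy above the complex of the two partners at ωB97X-D/6-311+G(d,p)//B3LYP-D3(BJ)/def2-SVP in the gas phase. Its ring closure carries a -69.7 kcal/mol reaction energy in electronic energy between the minima at the two ends of the path at ωB97X-D/6-311+G(d,p)//B3LYP-D3(BJ)/def2-SVP in the gas phase. With B3LYP-D3(BJ)/def2-SVP as the reference, ωB97X-D/6-311+G(d,p)//B3LYP-D3(BJ)/def2-SVP gives a barrier, counted from the complex of the two partners, that is 4.2 kcal/mol higher, in electronic energy in the gas phase.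

The last level puts a fourth functional on that second basis set. Here the step has a 20.3 kcal/mol barrier in electronic energy above the complex of the two partners at M06-2X/6-311+G(d,p)//B3LYP-D3(BJ)/def2-SVP in the gas phase. It finishes with a -66.9 kcal/mol reaction energy in electronic energy between the minima at the two ends of the path at M06-2X/6-311+G(d,p)//B3LYP-D3(BJ)/def2-SVP in the gas phase. With B3LYP-D3(BJ)/def2-SVP as the reference, M06-2X/6-311+G(d,p)//B3LYP-D3(BJ)/def2-SVP gives a barrier, counted from the complex of the two partners, that is 5.0 kcal/mol higher, in electronic energy in the gas phase.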